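The question is which bonds change in `C/[CH:2]=[C:4](\N)[CH:1]=[C:3](O)O>>C[C@@H:2]1[C:3](O)(O)[CH:1]=[C:4]1N`, and what the barrier of this step says about a next step of its class. The class of this step gathers steps that start from one molecule, drawn from a public data set and recomputed alike, in each of which, as here, a carbon-carbon bond forms, a carbon-carbon single bond becomes a double bond and two carbon-carbon double bonds become single bonds. Of a structure only the changing bonds, and which of them have an atom in common, decide on membership; 10 non-hydrogen atoms is the largest member's size.

C3-C2 is the one bond to be made. C3-C1 drops to a single bond, C4-C2 drops to a single bond, and C4-C1 rises to a double bond. The reactant is an open-chain diene whose four chain carbons run C2, C4, C1, C3. C2, at one end of the diene, bears a methyl group and a hydrogen. C4 bears an amino group, and as drawn the amino group and the methyl group stand on the same side of the C4-C2 double bond. C1 bears a hydrogen. C3, at the other end of the diene, bears two hydroxyl groups. The product is a cyclobutene, with a new ring of four carbons closed by C3-C2. In it, C2 is a stereocentre with its methyl group and hydrogen, C3 is a saturated ring carbon with both hydroxyl groups, and the amino group stands on the ring double bond at C4.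

Counted from the minimum at the reactant end of the path: electronic energies, gas phase, geometries from B3LYP-D3(BJ)/def2-SVP throughout. 42.2 kcal/mol at B3LYP/def2-SVP, 41.8 kcal/mol at B3LYP-D3(BJ)/def2-SVP: this step's barrier moves by -0.4 kcal/mol between the two. Over 388 steps of the class, computed alike, that change has a median of -0.5 kcal/mol; its middle eight tenths run from -1.2 kcal/mol to +0.1 kcal/mol: this step lies inside that span. The class's median move is small, -0.5 kcal/mol, so it is the allowance that counts; the barrier at B3LYP-D3(BJ)/def2-SVP of a next step computed alike is estimated by its barrier at B3LYP/def2-SVP with the class's median added, give or take 0.7 kcal/mol: it held in eight of ten or more of these steps. Taken as it is, this step's barrier at B3LYP/def2-SVP misses the one at B3LYP-D3(BJ)/def2-SVP by 0.4 kcal/mol; the class's median added gives a sum of 41.7 kcal/mol, 0.1 kcal/mol away: within the allowance. This step belongs to the 388 steps counted.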